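The bonds to be made and broken carry their atom labels in the reaction as drawn: `C[N:1]([C:5](c1ccc([N+](=O)[O-])cc1)=[O:7])[SiH:4](C)C>>C/[N:1]=[C:5](\c1ccc([N+](=O)[O-])cc1)[O:7][SiH:4](C)C`. As drawn, from left to right, this step is a 1,3-shift of a silyl group from nitrogen to oxygen. Si4-O7 is the new bond, and Si4-N1 is the bond that breaks. In the same step, N1-C5 rises to a double bond and C5-O7 drops to a single bond.

The reactant is a tertiary amide of a nitro-substituted benzoic acid. Its nitrogen, N1, bears three groups: a methyl group, the carbonyl carbon C5 and the silicon atom Si4. C5 carries the doubly bonded oxygen O7 and an aryl ring, whose nitro group stands para to C5. Si4 bears one hydrogen and two methyl groups, and all three stay on silicon in the product. The group that shifts is thus a dimethylsilyl group. In the reactant, Si4 and O7 are linked through N1 and C5. The methyl group on N1 and the aryl ring on C5 stay where they are, and the nitro group takes part in none of the bond changes as drawn.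

In the product, a silyl imidate, O7 bears Si4 and C5, while N1 bears its methyl group and the double bond to C5. As drawn, that methyl group stands trans to O7 across N1-C5.

Counted from the reactant at its lowest located minimum: electronic energies, gas phase, geometries from B3LYP-D3(BJ)/def2-SVP throughout. This step's barrier is 15.1 kcal/mol at B3LYP-D3(BJ)/def2-SVP and 13.6 kcal/mol at ωB97M-V/def2-TZVP: it moves by -1.5 kcal/mol. The 92 steps of its class computed alike show -2.1 kcal/mol in the median for that change, eight of ten between -3.6 kcal/mol and -1.5 kcal/mol: this step lies at the upper edge of that span. In eight of ten or more of these steps the class's median, added to the barrier at B3LYP-D3(BJ)/def2-SVP, gave the barrier at ωB97M-V/def2-TZVP to within 1.5 kcal/mol: on a next step of the class computed alike allow for that much. This step's own sum, 13.0 kcal/mol, misses its barrier at ωB97M-V/def2-TZVP by 0.6 kcal/mol: within the allowance; with nothing added the two barriers lie 1.5 kcal/mol apart; this step is itself among the 92 steps counted.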